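The forecaster's first thought was of a four-centre exchange, and it expected the hydrogen and the oxygen to move in a single act. I start from the same drawings. Partner A is `[CH2:1]=O`, which bears C1 and H1, and partner B is `[O:3]=[C:5]1CN1`, which bears O3 and C5. On paper the task is plain. H1 has to leave C1. H1 has to arrive on C5. O3 has to attach itself to C1. The product is `O=COC1CN1`, in which the three-membered ring of carbon, carbon and nitrogen is still intact.

Now the forecaster's line of thought. The forecaster reasoned that a hydrogen bridging two carbons across so small a cycle should be costly. It thought that the oxygen attacking across the same cycle would add to the cost. The forecaster judged the ring carbonyl carbon to be a willing acceptor for the hydrogen. It reasoned that the ring would weaken the nitrogen's donation into the carbonyl group. The forecaster pictured the oxygen as a weak nucleophile, and it expected no help from any acid or metal. It thought that the gas phase would leave the developing partial charges unsupported. The forecaster concluded that the barrier should be high. The forecaster assumed tightly coupled bond making and bond breaking, and it assumed a reaction energy near zero or somewhat below. It therefore expected a central transition state. The bond from C1 to H1 should then be stretched yet still present. The contact from C1 to O3 should be longer than a finished single bond yet already bonding.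

I commit to that picture and turn to the computed saddle point. The reacting atoms C1, H1, C5 and O3 form a ring of four atoms there. I take the breaking bond as my starting question. At the outset I find a C1-H1 distance of 1.12 Å at the reactant end of the path. The optimised saddle point has a C1-H1 distance of 1.38 Å at the transition state. On that stretch, the forecast of 1.35 Å for C1-H1 is 0.03 Å shorter than the calculated value and counts as a hit. The hydrogen's other contact is next, and the geometry shows a C5-H1 distance of 1.38 Å. The oxygen's approach is my third question. Here the structure has a C1-O3 distance of 1.86 Å. The forecast of 1.95 Å for C1-O3 is 0.09 Å longer than the calculated value and counts as a hit. For reference, the finished ester has a C1-O3 distance of 1.34 Å at the product end of the path.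

How far have the bonds come? I need a convention: bond orders are Wiberg bond orders in the IAO basis and charges are IAO charges, at B3LYP-D3(BJ)/def2-SVP. Then I go bond by bond. C1-H1 has made 53% of its change in bond order at the transition state. C5-H1 has made 44% of its change in bond order. C1-O3 has made 35% of its change in bond order. One comparison is settled: at the transition state, C1-H1 is further along than C1-O3. The carbonyl bond of partner B takes part too, and I note C5-O3 with a bond order of 1.26 at the transition state. For the whole set, on average the three forming and breaking bonds stand at 44% of their change in bond order. The analysis also assigns a synchronicity of 0.90 at the transition state. As for the course, along the path the bonds change in one stage. Where the saddle point lies on the way: the blind forecast that the transition state would be central holds: this is a central transition state.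

I check the flow of charge next. Partner A has given up 0.19 e of charge at the transition state. On C1 I see a charge of 0.16 e on C1 at the reactant end of the path and a charge of 0.29 e on C1 at the transition state. On O3 there is a charge of -0.41 e on O3 at the reactant end of the path and a charge of -0.50 e on O3 at the transition state.

Only the energies remain. The convention comes before them: unless something else is named, an energy here is an electronic energy at ωB97M-V/def2-TZVP on geometries from B3LYP-D3(BJ)/def2-SVP in the gas phase, and a barrier is counted from the complex of the two partners. From end to end the path has a reaction energy of -27.7 kcal/mol in electronic energy between the minima at the two ends of the path at ωB97M-V/def2-TZVP//B3LYP-D3(BJ)/def2-SVP in the gas phase. At this level and between these minima, the reaction runs further downhill than the forecaster assumed. The climb comes out as a 48.3 kcal/mol barrier in electronic energy above the complex of the two partners at ωB97M-V/def2-TZVP//B3LYP-D3(BJ)/def2-SVP in the gas phase. Set against that height, the blind forecast of 42.0 kcal/mol for the barrier in electronic energy above the complex of the two partners at ωB97M-V/def2-TZVP//B3LYP-D3(BJ)/def2-SVP in the gas phase lies 6.3 kcal/mol under the calculated value.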